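`c1ccc(-c2cc[n:2][c:8]([N:3]=[N+:5]=[N-:9])c2)nc1`

The bond to be made in this step is N2-N9, between the ring nitrogen of the reactant and the free end of its azido group; C8-N3 gains double-bond character, and no bond has to be broken. Each link between neighbouring atoms in the starting molecule is still present in the product, which contains one link that the reactant lacks.

The reactant, `c1ccc(-c2cc[n:2][c:8]([N:3]=[N+:5]=[N-:9])c2)nc1`, is built on a six-membered pyridine ring with N2 as its ring nitrogen. C8 is a ring carbon directly bonded to N2, and it carries the azido group, a chain of three nitrogen atoms attached through N3. N5 is the middle atom of that chain and is drawn with a formal positive charge, while N9 is the terminal atom and is drawn with a formal negative charge. The chain contains two double bonds as drawn. N2 carries no substituent. On the other side of C8 lies a ring carbon bearing hydrogen, and the next ring carbon, across the ring from N2, carries a second pyridine ring, attached through the carbon next to that ring's own nitrogen.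

The product, `c1ccc(-c2cc[n:2]3[n:9][n:5][n:3][c:8]3c2)nc1`, is a neutral bicycle with no formal charges drawn. Its new five-membered ring consists of N2, N9, N5, N3 and C8, four nitrogen atoms and one carbon, and it shares N2 and C8 with the six-membered ring. The second pyridine ring stays on the same ring carbon, outside the five-membered ring, and is drawn unchanged. The whole azido chain now lies within the new ring.

57 reactions that we have computed ourselves make up a card of this reaction's class: each, as drawn, an azide-tetrazole ring closure, each with a path that joins its two ends; all of them start from a 2-azidopyridine with a group at position 4. A barrier counts from the minimum at the reactant end of the path; all energies are electronic, at ωB97M-V/def2-TZVP//B3LYP-D3(BJ)/def2-SVP in the gas phase. From 19.7 kcal/mol to 20.4 kcal/mol run the middle eight tenths of the card's barriers; the median of all is 20.1 kcal/mol. As an estimate for a member left out, the median of the others has a mean absolute error of 0.2 kcal/mol; for 100% of the members it lies within two kcal/mol. The card's estimate for this reaction, made without it, comes to 20.1 kcal/mol. Calculated, the barrier is 19.9 kcal/mol. Against the card's middle eight tenths this barrier lies inside the span. The estimate came out 0.2 kcal/mol too high, a miss about as large as the card's mean error of 0.2 kcal/mol. At the saddle point, for N2-N9 the card's middle eight tenths run from 1.97 Å to 1.99 Å, the card's estimate is 1.98 Å, the calculated length 1.99 Å. The saddle point is early, judged by how far the bond changes have come.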